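The question is which bonds are new and which are gone in the step `O=C[C:4]([CH:6]=[CH2:5])=[CH2:2].C[C:9](c1ccccc1)=[S:1]>>C[C@:9]1(c2ccccc2)[CH2:5][CH:6]=[C:4](C=O)[CH2:2][S:1]1`, and how this step stands among the steps of its class. C2 and C5 of `[CH2:5]=[CH:6][C:4](=[CH2:2])C=O` are methylene ends, each bearing two hydrogens and no other group. Next to C2 stands C4, which bears a formyl group; next to C5 stands C6, which bears one hydrogen. In `C[C:9](=[S:1])c1ccccc1`, C9 bears a methyl group and a phenyl group and is doubly bonded to S1, which bears nothing further. As drawn, from left to right, this step is a hetero-Diels-Alder reaction of a diene with a thiocarbonyl compound.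

The diene `[CH2:5]=[CH:6][C:4](=[CH2:2])C=O` supplies the carbon chain C2, C4, C6, C5, and the thiocarbonyl compound `C[C:9](=[S:1])c1ccccc1` supplies C9 and S1. On the right stands one molecule, `C[C@:9]1(c2ccccc2)[CH2:5][CH:6]=[C:4](C=O)[CH2:2][S:1]1`, with a six-membered ring of one sulfur and five carbons. Two bonds form. The new bond C5-C9 joins one methylene end of the diene to the thiocarbonyl carbon, and the new bond C2-S1 joins the other methylene end to the sulfur. No pair of atoms bonded on the left is parted on the right; what is gone are double bonds. C9-S1 drops to a single bond. C4-C2 drops to a single bond. C5-C6 drops to a single bond. C6-C4 rises to a double bond, the one double bond of the ring. C9 is drawn with a defined configuration, and its four partners are the methyl group, the phenyl group, S1 and C5.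

Electronic energies in the gas phase are used throughout; a reaction energy is the difference between the separate, relaxed molecules of the two sides; the geometries come from B3LYP-D3(BJ)/def2-SVP and stay the same at both levels. From B3LYP/def2-SVP to B3LYP-D3(BJ)/def2-SVP this step's reaction energy goes from -27.7 kcal/mol to -39.1 kcal/mol: a shift of -11.4 kcal/mol. Over 160 counted steps of this class, the shift has its median at -11.5 kcal/mol; -14.2 kcal/mol to -7.9 kcal/mol holds eight of ten; this step is among those counted and lies inside that span. With a further step of this class in hand, the class's rule gives that step's reaction energy at B3LYP-D3(BJ)/def2-SVP as the one at B3LYP/def2-SVP less 11.5 kcal/mol, usually to within 3.6 kcal/mol, that span's farthest reach from its median; the margin tells how well the one level can stand in for the other in this class, not how accurate either is. Worked on this step, -27.7 kcal/mol less 11.5 kcal/mol makes -39.2 kcal/mol, where B3LYP-D3(BJ)/def2-SVP gives -39.1 kcal/mol, 0.1 kcal/mol away, inside the margin; the rule aside, 11.4 kcal/mol separates the value at B3LYP/def2-SVP from the value at B3LYP-D3(BJ)/def2-SVP.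

How often such an estimate holds was counted on some computed cases of the class; for further cases it may hold less often.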